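Which bonds have to be made and broken in `[CH:2]#[N+:4][NH-:5].C[C:1](c1ncco1)=[O:3]>>C[C@:1]1(c2ncco2)[NH:5][N:4]=[CH:2][O:3]1`, and what barrier does the calculation give for this step? As drawn, from left to right, this step is a 1,3-dipolar cycloaddition of a nitrile imine to a carbonyl group.

Two bonds have to be made: C2-O3 and N5-C1. No bond has to be broken outright: C2-N4 drops to a double bond, and O3-C1 drops to a single bond. The nitrile imine `[CH:2]#[N+:4][NH-:5]` is a chain of three heavy atoms. C2 carries one hydrogen and a triple bond to N4; N4 carries the formal positive charge and no hydrogen; N5 carries the formal negative charge and one hydrogen. Hydrogen is the sole substituent on C2 and on N5, the two ends of the chain. The ketone `C[C:1](=[O:3])c1ncco1` has its carbonyl group at C1 and O3. C1 also bears a methyl group and an oxazole ring, joined through the ring carbon that lies between the ring oxygen and the ring nitrogen. Neither the methyl group nor the oxazole ring appears among the bonds that change, and both stay on C1. The carbon end of the chain meets the oxygen of the carbonyl group, and its nitrogen end meets the carbonyl carbon. The product `C[C@:1]1(c2ncco2)[NH:5][N:4]=[CH:2][O:3]1` contains a new five-membered ring, and both formal charges are gone. C1 is now a stereocentre bearing the methyl group, the oxazole ring, O3 and N5. C2 bears its hydrogen, O3 and N4, and N5 bears its hydrogen, C1 and N4. At the saddle point the reacting atoms C1, O3, C2, N4 and N5 form a ring of five atoms.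

Both barriers are electronic energies in the gas phase, counted from the separated molecules, on geometries from B3LYP-D3(BJ)/def2-SVP. Between B3LYP-D3(BJ)/def2-SVP and B3LYP-D3(BJ)/def2-TZVP this step's barrier moves by +2.8 kcal/mol: from 5.8 kcal/mol to 8.6 kcal/mol. Among the 35 steps of its class computed alike the median move is +2.9 kcal/mol; between +2.4 kcal/mol and +4.7 kcal/mol lie eight of ten: this step lies inside that span. In eight of ten or more of these steps the class's median, added to the barrier at B3LYP-D3(BJ)/def2-SVP, gave the barrier at B3LYP-D3(BJ)/def2-TZVP to within 1.8 kcal/mol: on a next step of the class computed alike allow for that much. For this step too the sum came within the allowance: 8.7 kcal/mol, 0.1 kcal/mol from its barrier at B3LYP-D3(BJ)/def2-TZVP; taken as it is, the barrier at B3LYP-D3(BJ)/def2-SVP misses that at B3LYP-D3(BJ)/def2-TZVP by 2.8 kcal/mol; this step is one of the 35 steps counted.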